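In `c1ccc(/[CH:9]=[CH:3]\[CH2:5][O:2][C:1]#[N:8])cc1>>c1ccc([C@H:9]([N:8]=[C:1]=[O:2])[CH:3]=[CH2:5])cc1` the bond to make is N8-C9 and the bond to break is O2-C5. As drawn, from left to right, this step is a [3,3]-sigmatropic rearrangement of an allylic cyanate or thiocyanate to an isocyanate or isothiocyanate.

Start with the reactant, `[N:8]#[C:1][O:2][CH2:5]/[CH:3]=[CH:9]\c1ccccc1`. Its chain is an allyl unit of three carbons, C9, C3 and C5. C9 and C3 share the double bond, drawn cis, with the phenyl group on C9 and the methylene carbon C5 on the same side of it. C3 carries one hydrogen, and C9 carries one hydrogen and the phenyl group. C5 is the methylene end of the chain and holds O2. O2 is joined to C1, and C1 is joined to N8 by a triple bond: this is the cyanate group, tied to the chain through its oxygen. N8 is the open end of that group.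

The product, `[CH2:5]=[CH:3][C@@H:9]([N:8]=[C:1]=[O:2])c1ccccc1`, has the same atoms put together differently. The group is now tied to the chain through nitrogen, at the opposite end of the allyl unit. N8 sits on C9, which keeps its phenyl group and its hydrogen and has C3 as its fourth neighbour. C9 carries four different groups and is a stereocentre, drawn as a single hand. C5 is now the bare methylene end of a vinyl group, with two hydrogens and no oxygen on it.

Four other bonds need keeping track of. C1-O2 rises to a double bond, and C5-C3 rises to a double bond. C3-C9 drops to a single bond. N8-C1 goes from a triple bond to a double bond. C1 ends up with double bonds to both N8 and O2, which is the isocyanate group. The double bond of the chain has moved one place along, and the group has moved from C5 to C9. The phenyl ring stays a six-membered ring of carbon on both sides of the arrow, attached to C9, one of the reacting atoms.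

At the saddle point the reacting atoms form a ring of six atoms: C9, C3, C5, O2, C1 and N8. How far have N8-C9 and O2-C5 come at that point?

At B3LYP-D3(BJ)/def2-SVP in the gas phase: electronic energies, counted from the minimum at the reactant end of the path; a bond's progress is the share made of its change in Wiberg bond order between the path's two ends. The step has a barrier of 13.6 kcal/mol and a reaction energy of -28.5 kcal/mol. The saddle point in numbers: N8-C9 2.57 Å (bond order 0.13) and O2-C5 2.05 Å (bond order 0.33). The 162 steps of its class, computed alike, have a median of 38% for how far the two forming and breaking bonds have come at the saddle point, and eight of ten lie between 34% and 41%; here it is 38% on the mean: this step lies inside that span. Of these steps the half with a reaction energy of -29.8 kcal/mol or under has its saddle points at a median of 36%, the other half at 40%: in this class the bonds have come less far at the saddle points of the more downhill steps; this step is of the less downhill half. Three classes, computed alike and ordered by their median reaction energies, each with that median and, behind it, the median of how far the bonds have come at its saddle points: a 1,3-dipolar cycloaddition of a nitrile imine to an alkyne, 149 steps: -107.9 kcal/mol, 15%; this step's class, 162 steps: -29.8 kcal/mol, 38%; an electrocyclic ring opening of a cyclobutene, 210 steps: -9.5 kcal/mol, 45%.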